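Here is today's case, on the board for you: `C=[C:8](C)[NH2:9].C/[N:5]=[CH:6]/C>>C=[C:8](C)[N:5](C)[CH:6](C)[NH2:9]`. The forecaster pictured an exchange of an amino group between two carbons. Partner A is `C/[CH:6]=[N:5]/C`, which bears N5 and C6, and partner B is `C=[C:8](C)[NH2:9]`, which bears C8 and N9.

Read the labels with me, and start with the left side. N9 is the nitrogen of an amino group bonded to C8, and C8 also carries a methyl group and a methylene end. N5 carries a methyl group and is joined to C6 by a double bond, and C6 carries a methyl group of its own. What about the right side? There N9 is bonded to C6, and N5 is bonded to both C6 and C8. So C6-N9 forms, N5-C8 forms, C8-N9 breaks, and C6-N5 drops to a single bond. The reacting atoms C8, N9, C6 and N5 form a ring of four atoms at the transition state.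

What would you guess from the structures alone? The forecaster reasoned that this four-membered cycle would force awkward angles and poor orbital alignment. It thought a thermal exchange of this kind would carry a barrier near the nonpolar limit for four centers. Would polarity help at all? The forecaster expected N9 to bring its lone pair toward an electrophilic C6. It reasoned that N5 would be basic enough to bond to C8. Polarity should then trim the barrier a little below that limit. And where on the path should the transition state stand? The forecaster judged that the exchange would be close to thermoneutral, so that the transition state should be central. The forecaster expected C6-N9 and C8-N9 to be well stretched and of similar length at the transition state, with C6-N9 a little longer since bond breaking should lead slightly.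

Now open the calculation, and begin with the height of the climb. Energies are given in electronic energy at ωB97M-V/def2-TZVP//B3LYP-D3(BJ)/def2-SVP in the gas phase, unless something else is named, and a barrier is counted from the separated molecules. What does the climb cost each partner, and what comes back once they meet? The 34.6 kcal/mol of electronic energy to distort partner A, the 30.7 kcal/mol of electronic energy to distort partner B and the electronic interaction energy of -10.2 kcal/mol between them add up to the barrier of 55.1 kcal/mol in electronic energy above the separated molecules at B3LYP-D3(BJ)/def2-SVP in the gas phase. For the climb itself the calculation arrives at a barrier in electronic energy above the separated molecules at ωB97M-V/def2-TZVP//B3LYP-D3(BJ)/def2-SVP in the gas phase that comes to 56.5 kcal/mol. The blind forecast of 39.0 kcal/mol for the barrier in electronic energy above the separated molecules at ωB97M-V/def2-TZVP//B3LYP-D3(BJ)/def2-SVP in the gas phase lies 17.5 kcal/mol under the calculated value.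

Next, the geometry. The saddle point has a single imaginary frequency of 360i cm-1. Where does the new bond to N9 stand? The optimised structures have C6-N9 at 1.46 Å at the product end of the path and C6-N9 at 1.56 Å at the transition state. The forecast of 1.85 Å for C6-N9 is 0.29 Å longer than the calculated value. And the bond that breaks? Here you read C8-N9 at 1.40 Å at the reactant end of the path and C8-N9 at 1.57 Å at the transition state. The forecast of 1.80 Å for C8-N9 is 0.23 Å longer than the calculated value. That leaves the bond from N5 to C8, which comes with N5-C8 at 1.84 Å and N5-C8 at 1.40 Å at the product end of the path.

Turn now to the electrons. Bond orders are Wiberg bond orders in the IAO basis and charges are IAO charges, at B3LYP-D3(BJ)/def2-SVP. Look at the two new bonds, where you find C6-N9 with a bond order of 0.84 at the transition state and N5-C8 with a bond order of 0.52. The two older bonds show C8-N9 with a bond order of 0.80 and C6-N5 with a bond order of 1.08. What happens to the charge on the two nitrogens? On the amino nitrogen the calculation has -0.49 e on N9 at the reactant end of the path and -0.26 e on N9 at the transition state. On the imine nitrogen it has -0.27 e on N5 at the reactant end of the path and -0.42 e on N5 at the transition state.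

Which bond carries the motion over the saddle point? N5-C8 makes up 82% of the stretching of the three forming and breaking bonds in the imaginary mode, and C8-N9 makes up 12% of the stretching of the three forming and breaking bonds in the imaginary mode. What about the sequence? Along the path C6-N9 changes before N5-C8, and along the path C6-N9 changes before C8-N9.

How far has each bond come at the saddle point? C6-N9 stands at 83% of its change in bond order at the transition state, while N5-C8 stands at 46% of its change in bond order. On the breaking side, C8-N9 stands at 30% of its change in bond order. The forecaster's guess that bond breaking would lead slightly does not hold: bond forming leads. The calculation also gives a synchronicity of 0.72 at the transition state. The three forming and breaking bonds have made 53% of their change in bond order on average at the transition state. So where on the path does the saddle point stand? The blind forecast that the transition state would be central holds: the transition state is central.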